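`[NH:8]=[CH2:7].[H]/N=C\[CH:1]([OH:3])[CH2:6]C`

I begin with the ring. Six atoms carry every change: C1, O3, H3, N8, C7, C6. I lay them out from the drawn structures. The first reactant is `[H]/N=C\[CH:1]([OH:3])[CH2:6]C`. In it C1 holds the hydroxyl group, whose atoms are O3 and H3. C1 also holds C6, the methylene of an ethyl group, and an imine carbon outside the ring. The second reactant is `[NH:8]=[CH2:7]`, with only hydrogens on C7 and N8.

Now the products, `[H]/N=C\[CH:1]=[O:3]` and `C[CH2:6][CH2:7][NH2:8]`. I tick off the bonds. C7-C6 forms. N8-H3 forms. C6-C1 breaks. H3-O3 breaks. C1-O3 rises to a double bond. C7-N8 drops to a single bond. The ethyl group and the hydroxyl hydrogen both sit on the small imine in the product. That gives me two handovers, one of carbon and one of hydrogen.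

How long are the four bonds at the saddle point? Which handover has come further there?

The saddle point and the energies are the RGD1 data set's: electronic energies at B3LYP-D3/TZVP in the gas phase, each side as the set optimised it, each molecule on its own. The set assigned the saddle point to this reaction with a trained classifier and reports no path followed from it at a DFT level. Bond orders (Wiberg, IAO basis) and IAO charges are ours, at B3LYP-D3(BJ)/def2-SVP on the set's geometries.

The optimised saddle point has 2.44 Å for C7-C6 and 1.08 Å for N8-H3 and 2.19 Å for C6-C1 and 1.50 Å for H3-O3 at the transition state. I take the hydrogen side next: N8-H3 has made 73% of its change in bond order, and H3-O3 has made 77% of its change in bond order. On the carbon side, C6-C1 has made 54% of its change in bond order, and C7-C6 has made 30% of its change in bond order. I set one side against the other: N8-H3 is further along than C6-C1 at the transition state, and at the transition state, H3-O3 is further along than C7-C6. Within the carbon handover, C6-C1 is further along than C7-C6 at the transition state.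

Which side does the saddle point look like? By the computed bond orders, the transition state is central.

How high is the climb? The calculation gives a 58.8 kcal/mol barrier above the separate reactants. Setting the two sides against each other yields a reaction energy of -3.4 kcal/mol. For the way back I note a 62.2 kcal/mol reverse barrier above the separate products.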